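Which bonds have to be made and broken in `[O:1]=[CH2:9].CO[CH:6]([NH2:7])[CH2:8]N>>[H]/[N:7]=[CH:6]/OC.N[CH2:8][CH2:9][OH:1]`, and what becomes of the barrier of this step between two kinds of calculation?

The bonds to be made are C9-C8 and O1-H7, and the bonds to be broken are C8-C6 and H7-N7. The steps classed with this one are steps that start from two molecules, taken from a public data set and computed anew; they share one pattern of bonds with it: a carbon-carbon bond forms, a hydrogen-oxygen bond forms, a carbon-carbon bond breaks, a hydrogen-nitrogen bond breaks, a carbon-nitrogen single bond becomes a double bond and a carbon-oxygen double bond becomes a single bond. Membership goes by the changing bonds and by which of them share an atom, not by what else the molecules bear; the largest member has 10 non-hydrogen atoms.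

Take the partners one at a time. One of them, `[CH2:9]=[O:1]`, is formaldehyde: O1 is double-bonded to C9, and C9 bears two hydrogens. The other, `CO[CH:6]([NH2:7])[CH2:8]N`, is a diamine on a two-carbon chain. Its C6 bears a methoxy group, the amino nitrogen N7, one hydrogen and C8, while C8 bears two hydrogens and a second amino group. H7 is one of the two hydrogens on N7. In this step C6-N7 rises to a double bond, and C9-O1 drops to a single bond. At the saddle point the reacting atoms O1, C9, C8, C6, N7 and H7 form a ring of six atoms. The fragment holding C6 comes away as methyl formimidate, `[H]/[N:7]=[CH:6]/OC`, with N7 now bearing one hydrogen. The other product is ethanolamine, `N[CH2:8][CH2:9][OH:1]`: its new carbon chain joins C8, with its amino group, to C9, and O1 now bears the former H7.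

Counted from the separated molecules: electronic energies, gas phase, geometries from B3LYP-D3(BJ)/def2-SVP throughout. This step's barrier reads 60.4 kcal/mol at B3LYP/def2-SVP and 54.0 kcal/mol at B3LYP-D3(BJ)/def2-SVP, a move by -6.4 kcal/mol. Eight of ten of the 98 steps of its class computed alike show a move between -8.4 kcal/mol and -5.4 kcal/mol, with a median of -7.1 kcal/mol: this step lies inside that span. For a next step of this class computed alike, add the class's median to its barrier at B3LYP/def2-SVP and allow 1.7 kcal/mol either way for the barrier at B3LYP-D3(BJ)/def2-SVP: it held in eight of ten or more of these steps. With nothing added this step's barriers at B3LYP/def2-SVP and at B3LYP-D3(BJ)/def2-SVP lie 6.4 kcal/mol apart; once the median is added the distance is 0.7 kcal/mol (the sum: 53.3 kcal/mol): within the allowance. This step is itself among the 98 steps counted.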